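What is the barrier of this step, and how does its number depend on the level of theory?

On the left of `C[C:4](C)(/[CH:2]=[CH:6]/c1ncco1)[O:3][C:1]#[N:9]>>C[C:4](C)=[CH:2][C@H:6](c1ncco1)[N:9]=[C:1]=[O:3]`, C4 carries two methyl groups and O3, which links it to C1, and C1 is triple-bonded to the end nitrogen N9. C2 stands next to C4 and is doubly bonded to C6, and C6 carries the oxazole ring. As drawn, N9-C6 forms and O3-C4 breaks, C4-C2 rises to a double bond, C2-C6 drops to a single bond, C1-N9 drops to a double bond and C1-O3 rises to a double bond. The reacting atoms form a ring of six atoms at the transition state.

The step drawn here, read from left to right, is a [3,3]-sigmatropic rearrangement of an allylic cyanate or thiocyanate to an isocyanate or isothiocyanate.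

The forecaster reasoned that the two methyl groups on C4 would stabilize the positive character developing at that carbon. It reasoned that the oxazole ring would delocalize charge or radical character at C6. The forecaster concluded that the barrier should lie below that of an unsubstituted system. The forecaster reasoned that turning the cyanate group into an isocyanate group would be strongly stabilizing. It judged that the lost conjugation of the alkene with the ring would roughly cancel against the gain of a trisubstituted alkene. The forecaster expected a clearly downhill step.

Now to the height of the barrier. Here the level is ωB97M-V/def2-TZVP//B3LYP-D3(BJ)/def2-SVP in the gas phase, energies are told in electronic energy and a barrier is measured from the reactant at its lowest located minimum, save where something else is named. The calculation finds a barrier that comes to 16.8 kcal/mol above the reactant at its lowest located minimum, in electronic energy at ωB97M-V/def2-TZVP//B3LYP-D3(BJ)/def2-SVP in the gas phase. The blind forecast of 21.0 kcal/mol for the barrier in electronic energy above the reactant at its lowest located minimum at ωB97M-V/def2-TZVP//B3LYP-D3(BJ)/def2-SVP in the gas phase turned out 4.2 kcal/mol too high.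

The next question is what happens to this number when the method changes and the structures stay. Keeping the structures of the saddle point and of the minima on both sides as B3LYP-D3(BJ)/def2-SVP gave them, the barrier in electronic energy above the reactant at its lowest located minimum in the gas phase is 9.8 kcal/mol at B3LYP-D3(BJ)/def2-SVP, 18.9 kcal/mol at M06-2X/6-311+G(d,p), 11.9 kcal/mol at PBE0-D3(BJ)/def2-TZVP, 15.8 kcal/mol at ωB97X-D/def2-TZVP and 16.8 kcal/mol at ωB97M-V/def2-TZVP. Each other method can also be set against the one that made the geometries. To begin, with B3LYP-D3(BJ)/def2-SVP as the reference, M06-2X/6-311+G(d,p)//B3LYP-D3(BJ)/def2-SVP gives a barrier, counted from the reactant at its lowest located minimum, that is 9.1 kcal/mol higher, in electronic energy in the gas phase. Next, with B3LYP-D3(BJ)/def2-SVP as the reference, PBE0-D3(BJ)/def2-TZVP//B3LYP-D3(BJ)/def2-SVP gives a barrier, counted from the reactant at its lowest located minimum, that is 2.1 kcal/mol higher, in electronic energy in the gas phase. Finally, with B3LYP-D3(BJ)/def2-SVP as the reference, ωB97X-D/def2-TZVP//B3LYP-D3(BJ)/def2-SVP gives a barrier, counted from the reactant at its lowest located minimum, that is 6.0 kcal/mol higher, in electronic energy in the gas phase.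

The step leads on to the product. The path ends with a -18.6 kcal/mol reaction energy between the minima at the two ends of the path, in electronic energy at ωB97M-V/def2-TZVP//B3LYP-D3(BJ)/def2-SVP in the gas phase. The same path carries a -21.5 kcal/mol reaction energy between the minima at the two ends of the path, in electronic energy at B3LYP-D3(BJ)/def2-SVP in the gas phase. The step also comes with a -18.7 kcal/mol reaction energy between the reactant and the product, each at its lowest located minimum, in electronic energy at ωB97M-V/def2-TZVP//B3LYP-D3(BJ)/def2-SVP in the gas phase. The blind forecast of -23.0 kcal/mol for the reaction energy in electronic energy between the reactant and the product, each at its lowest located minimum at ωB97M-V/def2-TZVP//B3LYP-D3(BJ)/def2-SVP in the gas phase turned out 4.3 kcal/mol too low.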